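What happens in the step `CC[C:4](=[O:6])/[CH:1]=[C:7](/C)[O:5][C:3](=O)C1OCCO1>>CC/[C:4]([O:6][C:3](=O)C1OCCO1)=[CH:1]/[C:7](C)=[O:5]`, and how high is its barrier?

In the reactant `CC[C:4](=[O:6])/[CH:1]=[C:7](/C)[O:5][C:3](=O)C1OCCO1`, C4 is a ketone carbon: it bears an ethyl group, a double bond to O6 and a single bond to C1. C1 carries one hydrogen and is joined by a double bond to C7. C7 bears a methyl group and the single-bonded oxygen O5. O5 links C7 to C3, the carbonyl carbon of the ester group. Besides its own carbonyl oxygen, C3 is bonded to a carbon of a five-membered dioxolane ring; that ring carbon stands between the two ring oxygens and bears one hydrogen.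

As drawn, from left to right, this step is a 1,5-shift of an acyl group between the two oxygens of an enol ester of a 1,3-dicarbonyl compound.

The labelled atoms make up the chain O6, C4, C1, C7, O5, with C3 attached at its O5 end. The O5-C3 bond breaks and the new O6-C3 bond forms. Along the chain, O6-C4 drops to a single bond, C4-C1 rises to a double bond, C1-C7 drops to a single bond and C7-O5 rises to a double bond. What is new in the product `CC/[C:4](=[CH:1]/[C:7](C)=[O:5])[O:6][C:3](=O)C1OCCO1` is this: O6 now bears the acyl group through C3, C4 is the enol ester carbon, and C7 is a ketone carbon with O5 as its carbonyl oxygen.

In this class one molecule passes through the saddle point; level, geometries and harmonic frequencies: B3LYP-D3(BJ)/def2-SVP, gas phase; both barriers count from the reactant at its lowest located minimum. Zero-point energy is what a molecule's vibrations keep at absolute zero; a barrier takes in its change from starting point to saddle point. The electronic barrier of this step, 11.4 kcal/mol, becomes 10.8 kcal/mol with zero-point energy: the correction amounts to -0.6 kcal/mol. Among 254 steps of this class the correction runs from -0.9 kcal/mol to -0.3 kcal/mol in four cases of five, with -0.6 kcal/mol as its median; the step told here lies inside that range. On a further step of the class take 0.6 kcal/mol off the electronic barrier and keep a margin of 0.3 kcal/mol: that held in at least four of five counted steps. Here: 11.4 kcal/mol less 0.6 kcal/mol leaves 10.8 kcal/mol, against 10.8 kcal/mol computed: 0.0 kcal/mol apart, inside the margin.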